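`C[C@H](c1ccc(F)cc1)[CH:8]=[O+:2][BH3-:5]`

Exam question: follow H5 from B5 to C8 along the reaction path, and state where the transition state lies and how high the barrier is.

Start with the groups around the reacting atoms. C8 carries one hydrogen and is double-bonded to O2, and its other neighbour is a carbon that bears a methyl group, a hydrogen and a para-fluorophenyl ring. O2 has a formal positive charge and is bonded on its other side to B5. B5 has a formal negative charge and carries three hydrogens, H5 among them. B5 and C8 are both bonded to O2, so H5 travels between two atoms that share one neighbour.

The reaction as drawn is `C[C@H](c1ccc(F)cc1)[CH:8]=[O+:2][BH3-:5]>>C[C@H](c1ccc(F)cc1)[CH2:8][O:2][BH2:5]`. As drawn, from left to right, this step is a hydride shift from boron to carbon in the Lewis adduct of a borane and a carbonyl compound.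

On the right-hand side, C8 carries two hydrogens, the former H5 one of them, B5 carries two, and the formal charges on O2 and B5 are gone. O2 ends with two single bonds, one to C8 and one to B5, and B5 is left with three bonds in all, two to hydrogen and one to O2. As drawn, H5-C8 forms, B5-H5 breaks, and C8-O2 drops to a single bond. No bond to the methyl group or to the para-fluorophenyl ring changes as drawn. The drawing alone leaves open where the transition state lies and how high the barrier is.

Throughout, the level is B3LYP-D3(BJ)/def2-SVP in the gas phase and the energies are given in electronic energy, unless something else is named; a barrier is counted from the minimum at the reactant end of the path. For the analysis, charges are IAO charges and bond orders are Wiberg bond orders in the IAO basis.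

Where does the transition state lie? The transition state comes at 3% of the stretch of the path in which the bonds change. Judged by how far the bond changes have come at the transition state, 6% on average (under 40% early, over 60% late), the transition state is early; the per cent of the stretch says where it lies on the way, which is another measure. Along the path the bonds change in one stage.

How high is the barrier? The calculation finds a barrier of 15.2 kcal/mol in electronic energy above the minimum at the reactant end of the path at B3LYP-D3(BJ)/def2-SVP in the gas phase. Beside it stands a barrier of 13.6 kcal/mol in electronic energy above the minimum at the reactant end of the path at ωB97M-V/def2-TZVP//B3LYP-D3(BJ)/def2-SVP in the gas phase.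

The atoms to look at next are H5, B5 and C8. 3% into the stretch of the path in which the bonds change, the electronic energy at B3LYP-D3(BJ)/def2-SVP in the gas phase stands at 15.2 kcal/mol above the minimum at the reactant end of the path; H5-C8 is 2.09 Å long (bond order 0.06), B5-H5 is 1.24 Å long (0.88).

How long are H5-C8 and B5-H5 further on, and what are their bond orders? 49% into that stretch the energy stands at -0.5 kcal/mol; H5-C8 is 1.27 Å long (bond order 0.58), B5-H5 is 1.45 Å long (0.31). At 49% of that stretch the path is not yet at its end: the energy there lies 36.5 kcal/mol above the minimum at the product end of the path. The step has a reaction energy in electronic energy between the minima at the two ends of the path at B3LYP-D3(BJ)/def2-SVP in the gas phase that comes to -37.0 kcal/mol.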